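`CC[N+:6](=[CH2:3])[O-:1].CC(C)C[C:4]#[CH:9]`

Five reacting atoms form the ring in which the bonds change: O1, N6 and C3 from one molecule, C4 and C9 from the other. The reaction as drawn is `CC[N+:6](=[CH2:3])[O-:1].CC(C)C[C:4]#[CH:9]>>CC[N:6]1[CH2:3][CH:9]=[C:4](CC(C)C)[O:1]1`. The step drawn here, read from left to right, is a 1,3-dipolar cycloaddition of a nitrone to an alkyne.

In the nitrone `CC[N+:6](=[CH2:3])[O-:1]`, N6 carries the formal positive charge and O1 the formal negative charge. N6 is double-bonded to C3, the methylene end, single-bonded to O1, and bears an ethyl group. In the alkyne `CC(C)C[C:4]#[CH:9]`, C4 and C9 share the triple bond; C9 is the terminal carbon with its hydrogen, and C4 carries the branched alkyl chain.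

Two bonds form, C3-C9 and O1-C4, so the methylene end of the nitrone joins the terminal carbon of the alkyne, and O1 joins the carbon that bears the chain. In the product `CC[N:6]1[CH2:3][CH:9]=[C:4](CC(C)C)[O:1]1`, N6 keeps its ethyl group and its bond to O1, and both formal charges are gone. C3-N6 drops to a single bond, and C9-C4 is drawn as a double bond, with C4 still carrying the chain. The ring of the product runs O1, N6, C3, C9, C4 and back to O1.

The changing bonds come with computed orders beside their lengths, and the bond orders are of Wiberg's kind, in the IAO basis and the charges are IAO charges. Where does the transition state lie? 41% of the stretch of the path in which the bonds change lies before the transition state. For the structure there, judged by how far the bond changes have come at the transition state, 32% on average (under 40% early, over 60% late), the transition state is early; the per cent of the stretch says where it lies on the way, which is another measure.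

Energies come next: what follows is electronic energy at B3LYP-D3(BJ)/def2-SVP in the gas phase, with each barrier counted from the complex of the two partners, wherever nothing else is named. How high is the climb to the transition state? The computed path shows a barrier that comes to 16.5 kcal/mol in electronic energy above the complex of the two partners at B3LYP-D3(BJ)/def2-SVP in the gas phase. Beside it stands a barrier that comes to 19.0 kcal/mol in electronic energy above the complex of the two partners at ωB97M-V/def2-TZVP//B3LYP-D3(BJ)/def2-SVP in the gas phase.

How do C3-C9 and O1-C4 stand once the transition state is passed? 49% of the way along the stretch of the path in which the bonds change, the electronic energy at B3LYP-D3(BJ)/def2-SVP in the gas phase lies 15.4 kcal/mol above the complex of the two partners; C3-C9 measures 2.03 Å (bond order 0.51), O1-C4 measures 2.10 Å (0.38).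

What do C3-C9 and O1-C4 measure where the stretch in which the bonds change comes to its close? 100% of the way along that stretch, the energy lies at -30.0 kcal/mol; C3-C9 measures 1.54 Å (bond order 0.99), O1-C4 measures 1.45 Å (0.97).

The path goes on beyond the point at 100% of that stretch: the energy there is still 11.4 kcal/mol above the minimum at the product end of the path. The calculation finds a reaction energy of -41.4 kcal/mol in electronic energy between the minima at the two ends of the path at B3LYP-D3(BJ)/def2-SVP in the gas phase.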